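`CC[N-:5]/[N+:7](C)=[N:9]/C.FC(F)[C:3]#[CH:8]>>CC[N:5]1[N:7](C)[N:9](C)[C:3](C(F)F)=[CH:8]1`

`C/[N:9]=[N+:7](\C)[N-:5]C(=O)C(F)(F)F.FC(F)[C:3]#[CH:8]>>C[N:9]1[N:7](C)[N:5](C(=O)C(F)(F)F)[CH:8]=[C:3]1C(F)F`

As drawn, from left to right, either reaction is a 1,3-dipolar cycloaddition of an azimine to an alkyne.

Both reactions use the same alkyne and the same three-nitrogen chain. The alkyne is a terminal one: C8 carries a hydrogen, and C3 carries a difluoromethyl group. The azimine is an open chain of N5, N7 and N9, with N7 in the middle. N7 has a methyl group and the formal plus charge, N9 has a methyl group and a double bond to N7, and N5 has the formal minus charge. In the ethyl member and the trifluoroacetyl member alike, the ends of that chain bond to the ends of the alkyne: N9-C3 forms and N5-C8 forms. No bond breaks as drawn; N9-N7 drops to a single bond and C3-C8 drops to a double bond. The one group that is changed sits on N5, an atom that gains a bond in the reaction. In the ethyl member, N5 carries an ethyl group, attached through its methylene end. In the trifluoroacetyl member, N5 carries a carbonyl carbon, and that carbon bears a trifluoromethyl group. Each product is a neutral five-membered ring of N5, N7, N9, C3 and C8. The difluoromethyl group stays on C3, the methyl groups stay on N7 and N9, and the changed group stays on N5.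

Each structure is optimised at B3LYP-D3(BJ)/def2-SVP, and the harmonic frequencies are computed on it at the same level; the zero of both barriers is the separated molecules; all barriers here come from one level, B3LYP-D3(BJ)/def2-SVP, in the gas phase; no lower barrier is named where the two lie within 1.0 kcal/mol; for the free energies every molecule counts as an ideal gas at 1 atm and 298.15 K; from two separated molecules a barrier in free energy also counts the free motion that is lost when the two move as one at the saddle point, which the electronic energy leaves out.

In electronic energy, the ethyl member has a barrier of 15.6 kcal/mol and the trifluoroacetyl member one of 2.7 kcal/mol: the two lie 12.9 kcal/mol apart, and the trifluoroacetyl member has the lower barrier.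

In free energy one finds a barrier of 29.3 kcal/mol for the ethyl member and of 17.1 kcal/mol for the trifluoroacetyl member; between the two lies a gap of 12.2 kcal/mol, the trifluoroacetyl member being the lower.

Going from electronic energy to free energy, the barrier of the ethyl member moves by +13.7 kcal/mol, that of the trifluoroacetyl member by +14.4 kcal/mol; with its sign, as the trifluoroacetyl member's barrier less the ethyl member's, the gap reads -12.9 kcal/mol and then -12.2 kcal/mol: a move of 0.7 kcal/mol.

Over 532 counted pairs, made of 359 reactions of this class, a gap moves by 0.5 kcal/mol in the median where a barrier moves by 13.1 kcal/mol (sizes alone), and by 1.0 kcal/mol or less in eight pairs of ten; counted over the 355 pairs whose gap is called in electronic energy: the same order in free energy in 315, the other order in 1, too close to call in 39; this pair is one of those counted.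

If a further pair of this class is in question, carry the gap over from electronic energy to free energy unchanged and allow 1.0 kcal/mol, which covers eight cases of ten; a single barrier is another matter: its median move, 13.1 kcal/mol, is at least twice the gap's, 0.5 kcal/mol; the 1.0 kcal/mol comes from the spread of the gaps' moves and says nothing of the error of the harmonic treatment.

For this pair the gap's move is 0.7 kcal/mol: within the 1.0 kcal/mol that covers eight cases of ten; the pair's order holds: the trifluoroacetyl member has the lower barrier in electronic energy and in free energy.

How often such an estimate holds was counted on some computed cases of the class; for further cases it may hold less often.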